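Student: How high is the barrier when dimethylamine adds across this three-nitrogen dipole, and what does the transition state look like?

Tutor: Let us begin the way somebody would who sees only the drawings. The forecaster thought at once of an addition of the N-H bond across both ends of the three-nitrogen unit. It reasoned that the negative charge would be shared between the two terminal nitrogens of that unit. The forecaster pictured the lone pair of the amine nitrogen attacking one end while the amine hydrogen would move to the other end. It reasoned that the methyl group on the accepting nitrogen should make it more basic, and that the two methyl groups on the amine should make it a stronger nucleophile. The forecaster argued that the only price would be the loss of the double bond between nitrogens and the awkward cyclic arrangement. It assumed that the two molecules would bind well to one another beforehand, and it still expected a moderate climb from that complex. The forecaster thought that the two nitrogens to be joined would repel each other until the hydrogen had partly left, so it expected that new bond to be still long at the saddle point. The new bond to hydrogen was expected to be partly made there, and the saddle point should lie near the middle of the path.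

Now to the structures themselves, with names for the atoms. The whole change is `C[NH:9]C.C/[N:6]=[NH+:1]/[NH-:5]>>C[NH:6][NH:1][NH:5][N:9](C)C`, and partner A is `C/[N:6]=[NH+:1]/[NH-:5]`, which bears N1, N5 and N6, and partner B is `C[NH:9]C`, which bears H9 and N9. As drawn, N9-N5 forms, N6-H9 forms and N9-H9 breaks, and the product `C[NH:6][NH:1][NH:5][N:9](C)C` carries four nitrogens in a chain. The reacting atoms N9, H9, N6, N1 and N5 close a ring of five atoms at the transition state.

What does that ring look like once it is optimised? Take the heavy-atom contact to begin with. The optimised saddle point has an N9-N5 distance of 2.20 Å at the transition state, against an N9-N5 distance of 1.42 Å at the product end of the path. The blind forecast of 1.95 Å for N9-N5 at the transition state came out 0.25 Å too short. Next comes the hydrogen on its way across. The calculation finds an N6-H9 distance of 1.23 Å and an N9-H9 distance of 1.38 Å. On the bond to the accepting nitrogen, the forecast of 1.35 Å for N6-H9 came out 0.12 Å too long, which counts as a hit. The vibration that carries the system over the top has a single imaginary frequency of 1460i cm-1; within it N9-H9 makes up 55% of the stretching of the three forming and breaking bonds in the imaginary mode, and N6-H9 makes up 45% of the stretching of the three forming and breaking bonds in the imaginary mode.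

How far have the bonds come at that point? A word on definitions is needed here: bond orders are Wiberg bond orders in the IAO basis and charges are IAO charges, at B3LYP-D3(BJ)/def2-SVP. By that count N9-N5 has covered 35% of the way to its product bond order at the transition state, while N6-H9 has covered 54% of the way to its product bond order and N9-H9 has covered 54% of the way to its product bond order. Across all of them, on average the three forming and breaking bonds stand at 48% of their change in bond order. As for where the saddle point lies on the path, the blind forecast that the transition state would be central holds: the saddle point is central.

That leaves your question about the height. The convention comes ahead of any energy: unless something else is named, an energy here is an electronic energy at ωB97M-V/def2-TZVP on geometries from B3LYP-D3(BJ)/def2-SVP in the gas phase, and a barrier is counted from the complex of the two partners. It helps to see what each molecule pays to reach its shape in the ring. The amine side needs 43.3 kcal/mol of electronic energy to distort partner B into its transition-state shape at B3LYP-D3(BJ)/def2-SVP in the gas phase. The dipole side needs 22.8 kcal/mol of electronic energy to distort partner A into its transition-state shape at B3LYP-D3(BJ)/def2-SVP in the gas phase. Set against these costs is an electronic interaction energy of -34.1 kcal/mol between the two distorted partners at the transition state at B3LYP-D3(BJ)/def2-SVP in the gas phase. The two ends of the path are separated by a reaction energy in electronic energy between the minima at the two ends of the path at ωB97M-V/def2-TZVP//B3LYP-D3(BJ)/def2-SVP in the gas phase that comes to -0.1 kcal/mol. For the climb itself the computed answer is a barrier in electronic energy above the complex of the two partners at ωB97M-V/def2-TZVP//B3LYP-D3(BJ)/def2-SVP in the gas phase that comes to 47.1 kcal/mol. The blind forecast of 14.0 kcal/mol for the barrier in electronic energy above the complex of the two partners at ωB97M-V/def2-TZVP//B3LYP-D3(BJ)/def2-SVP in the gas phase came out 33.1 kcal/mol too low.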